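`CO[C:9](=O)[C@@:1]1(C)[CH:7]=[CH:8][C:5](c2ccccc2Cl)=[CH:3]1`

The ring carbon C1 carries a methyl group and the ester group, which is attached through its carbonyl carbon C9. Its neighbour C3 bears a hydrogen and is joined by a double bond to C5, and C5 holds the ortho-chlorophenyl group. The second ring double bond is C8-C7, which links C5 back to C1 through a chain of ring carbons. The reaction as drawn is `CO[C:9](=O)[C@@:1]1(C)[CH:7]=[CH:8][C:5](c2ccccc2Cl)=[CH:3]1>>CO[C:9](=O)[C@H:3]1[C:1](C)=[CH:7][CH:8]=[C:5]1c1ccccc1Cl`. The ester group leaves C1 and arrives on C3, so C9-C1 breaks and C9-C3 forms. C1-C7 and C5-C8 each rise to a double bond, while C3-C5 and C8-C7 each drop to a single bond. As drawn, from left to right, this step is a [1,5]-sigmatropic shift of an acyl group around a cyclopentadiene ring.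

The forecaster reasoned that the carbonyl group of the ester offers a low-lying orbital able to accept electron density in the transition state. Such a group should cross the ring more easily than a simple alkyl group would. For the two ends of the step, the forecaster reasoned that the methyl group on the alkene carbon C1 would give a more substituted diene. The aryl group should stay conjugated with the ring diene. The ester group was thought to neither gain nor lose conjugation. The forecaster concluded that the product should lie below the reactant in energy.

Turning to the calculation, energies are given in electronic energy at ωB97M-V/def2-TZVP//B3LYP-D3(BJ)/def2-SVP in the gas phase, unless something else is named, and a barrier is counted from the reactant at its lowest located minimum. The step has a barrier in electronic energy above the reactant at its lowest located minimum at ωB97M-V/def2-TZVP//B3LYP-D3(BJ)/def2-SVP in the gas phase that comes to 28.7 kcal/mol. The blind forecast of 26.0 kcal/mol for the barrier in electronic energy above the reactant at its lowest located minimum at ωB97M-V/def2-TZVP//B3LYP-D3(BJ)/def2-SVP in the gas phase lies 2.7 kcal/mol under the calculated value.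

The same structures can be taken through other levels. Keeping the structures of the saddle point and of the minima on both sides as B3LYP-D3(BJ)/def2-SVP gave them, the barrier in electronic energy above the reactant at its lowest located minimum in the gas phase is 25.1 kcal/mol at B3LYP-D3(BJ)/def2-SVP, 26.6 kcal/mol at M06-2X/6-311+G(d,p), 25.7 kcal/mol at M06-2X/6-31G(d), 24.9 kcal/mol at PBE0-D3(BJ)/def2-TZVP and 28.7 kcal/mol at ωB97M-V/def2-TZVP. Each of these values can then be set against the level that supplied the geometries. Going from B3LYP-D3(BJ)/def2-SVP to M06-2X/6-311+G(d,p)//B3LYP-D3(BJ)/def2-SVP, in electronic energy in the gas phase, raises the barrier, counted from the reactant at its lowest located minimum, by 1.5 kcal/mol. Going from B3LYP-D3(BJ)/def2-SVP to M06-2X/6-31G(d)//B3LYP-D3(BJ)/def2-SVP, in electronic energy in the gas phase, moves the barrier, counted from the reactant at its lowest located minimum, by 0.6 kcal/mol, which counts as about the same. Going from B3LYP-D3(BJ)/def2-SVP to PBE0-D3(BJ)/def2-TZVP//B3LYP-D3(BJ)/def2-SVP, in electronic energy in the gas phase, moves the barrier, counted from the reactant at its lowest located minimum, by 0.2 kcal/mol, which counts as about the same.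

What remains is where the step leads. The path ends with a reaction energy in electronic energy between the minima at the two ends of the path at ωB97M-V/def2-TZVP//B3LYP-D3(BJ)/def2-SVP in the gas phase that comes to -4.0 kcal/mol. The same path has a reaction energy in electronic energy between the minima at the two ends of the path at B3LYP-D3(BJ)/def2-SVP in the gas phase that comes to -6.6 kcal/mol. The two sides have a reaction energy in electronic energy between the separate, relaxed molecules of the two sides at ωB97M-V/def2-TZVP//B3LYP-D3(BJ)/def2-SVP in the gas phase that comes to -3.2 kcal/mol. The blind forecast of -4.0 kcal/mol for the reaction energy in electronic energy between the separate, relaxed molecules of the two sides at ωB97M-V/def2-TZVP//B3LYP-D3(BJ)/def2-SVP in the gas phase lies 0.8 kcal/mol under the calculated value and counts as a hit.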